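In `[H]/N=[C:6]1/C[CH:7]=[C:8](C)[O:4]1>>[H]/N=[C:6]1/C[CH:7]1[C:8](C)=[O:4]`, the bond C6-C7 has to be made and the bond C6-O4 has to be broken. Sorted by what happens to the bonds, this step stands with steps that start from one molecule, from a public data set, recomputed alike, in which likewise a carbon-carbon bond forms, a carbon-oxygen bond breaks, a carbon-oxygen single bond becomes a double bond and a carbon-carbon double bond becomes a single bond. In the steps of one class the same bonds change and the same ones share an atom; the members have at most 10 non-hydrogen atoms. The reactant `[H]/N=[C:6]1/C[CH:7]=[C:8](C)[O:4]1` is a five-membered ring made up of O4, C6, a methylene carbon, C7 and C8. C6 lies between O4 and the methylene carbon and carries an exocyclic imine group whose nitrogen bears one hydrogen. C7 bears one hydrogen and is doubly bonded to C8. C8 carries a methyl group and is singly bonded to O4, the ring oxygen that links it to C6. C6 and C7 stand one methylene carbon apart in this ring, and neither they nor any other atom of the molecule carries a formal charge. As C6-C7 forms and C6-O4 breaks, C8-O4 rises to a double bond and C8-C7 drops to a single bond. At the saddle point, the reacting atoms C6, C7, C8 and O4 form a ring of four atoms. The product `[H]/N=[C:6]1/C[CH:7]1[C:8](C)=[O:4]`, an isomer of the reactant, has a new three-membered ring of C6, C7 and the methylene carbon, and C7 now bears an acetyl group built from C8, O4 and the methyl group. The geometries come from B3LYP-D3(BJ)/def2-SVP; the barriers, electronic energies in the gas phase, count from the minimum at the reactant end of the path. This step's barrier reads 55.4 kcal/mol at B3LYP-D3(BJ)/def2-SVP and 57.7 kcal/mol at ωB97M-V/def2-TZVP, a move by +2.3 kcal/mol. The class's own record, 82 steps computed alike: a median move of +1.4 kcal/mol, eight of ten from -0.2 kcal/mol to +2.8 kcal/mol: this step lies inside that span. The class moves by +1.4 kcal/mol in the median, by less than its allowance; on a single step the median may help or not; for a next step computed alike expect the barrier at ωB97M-V/def2-TZVP within 1.6 kcal/mol of its barrier at B3LYP-D3(BJ)/def2-SVP plus the class's median: the sum lay that near in eight of ten or more of the steps counted. Taken as it is, this step's barrier at B3LYP-D3(BJ)/def2-SVP misses the one at ωB97M-V/def2-TZVP by 2.3 kcal/mol; the class's median added gives a sum of 56.8 kcal/mol, 0.9 kcal/mol away: within the allowance. This step is one of the 82 steps counted.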